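`CC[C:9]#[N+:2][CH2-:3].CNC(=O)[CH:5]=[CH2:4]>>CC[C:9]1=[N:2][CH2:3][CH2:4][C@H:5]1C(=O)NC`

`CC[C:9]#[N+:2][CH2-:3].C[Se][CH:5]=[CH2:4]>>CC[C:9]1=[N:2][CH2:3][CH2:4][C@@H:5]1[Se]C`

One class holds both reactions shown: taken from left to right as drawn, either one is a 1,3-dipolar cycloaddition of a nitrile ylide to an alkene.

One group is swapped between the two: the methylcarbamoyl member has a methylcarbamoyl group on C5, joined through its carbonyl carbon, and the methylseleno member has a methylseleno group there, joined through selenium. In each member the left-hand side holds two separate molecules. One is the same nitrile ylide in both, with N2 formally positive, C3 formally negative and an ethyl group on C9. The other is an alkene whose double bond runs from C5, the carbon with the group, to C4, a bare methylene end. The right-hand side is one molecule, a five-membered ring with one nitrogen in it. Both members draw the same bond changes. C9-C5 and C3-C4 are new bonds, absent on the left-hand side. C5-C4 drops to a single bond. The triple bond of the ylide stands as a double bond in the ring, and the formal charges are gone. On both sides the group sits directly on C5, itself an atom whose bonds change: on the left-hand side C5 is an alkene carbon, on the right-hand side a ring carbon bonded to C9, C4 and one hydrogen besides the group.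

A reaction energy is, for both members, the difference between the separate, relaxed molecules of the two sides, left-hand side subtracted from right-hand side; lower means more negative or less positive, and a lower member is named only where the two differ by more than 1.0 kcal/mol; structures are not part of the comparison: reactants and products are the gas-phase ones in both media; neither the kind of energy nor the level changes: each number is an electronic reaction energy at B3LYP-D3(BJ)/def2-SVP.

In the gas phase, -71.9 kcal/mol is computed as the reaction energy of the methylcarbamoyl member, -74.0 kcal/mol as that of the methylseleno member; the methylseleno member's reaction energy is the lower of the two, by 2.1 kcal/mol.

The reaction energies in a conductor-like polarizable continuum model of toluene are -71.0 kcal/mol (the methylcarbamoyl member) and -73.4 kcal/mol (the methylseleno member), so that the methylseleno member lies 2.4 kcal/mol lower.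

The difference, the methylseleno member's reaction energy less the methylcarbamoyl member's, is what a formal exchange would cost or give: the methylseleno member's reaction forwards together with the methylcarbamoyl member's backwards.

The methylcarbamoyl member's reaction energy shifts by +0.9 kcal/mol between the gas phase and the conductor-like model of toluene; the methylseleno member's shifts by +0.6 kcal/mol; the difference between the two changes by 0.3 kcal/mol, from -2.1 kcal/mol to -2.4 kcal/mol.

The count for this class covers 328 pairs built from 315 reactions: the median shift of a reaction energy is 0.3 kcal/mol in size, the median change of a difference 0.2 kcal/mol; eight in ten differences change by 0.3 kcal/mol or less; 225 pairs can be ranked in the gas phase, and in the conductor-like model of toluene the ranking is unchanged in 220, reversed in none and lost, as too close, in 5; this pair is one of the pairs counted for the class.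

Given a further pair from this class, the difference in the gas phase serves as the estimate in the conductor-like model of toluene, to within 0.3 kcal/mol eight times out of ten; the ranking is kept in 220 of 225 ranked pairs; a difference changes by 0.2 kcal/mol in the median, a reaction energy on its own shifts by 0.3 kcal/mol: more, though not twice as much; agreement between the two settings is counted; the accuracy of the continuum model is a separate matter.

In this pair the difference changes by 0.3 kcal/mol, within the rule's 0.3 kcal/mol; in the gas phase as in the conductor-like model of toluene, the lower reaction energy belongs to the methylseleno member.

How often such an estimate holds was counted on some computed cases of the class; for further cases it may hold less often.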